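A: The step is drawn as `Cc1cc(C(F)F)c[c:3]([N:2]=[N+:1]=[N-:5])[n:4]1>>Cc1cc(C(F)F)c[c:3]2[n:2][n:1][n:5][n:4]12`, and one bond has to be made, N4-N5, while no bond has to be broken.

B: Which atoms are those?

A: N4 is the nitrogen of the pyridine ring, bonded to C3 and to the ring carbon that carries the methyl group. N5 is the terminal nitrogen of the azide group, which hangs on C3 through N2 and N1. The difluoromethyl group stays where it is.

B: So closing N4-N5 makes a new ring of five atoms, C3, N2, N1, N5 and N4, which shares C3 and N4 with the six-membered ring.

A: As drawn, from left to right, this step is an azide-tetrazole ring closure.

B: Where do the structures of the path come from?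

A: The saddle point and the minima on both sides were optimised at B3LYP-D3(BJ)/def2-SVP in gas phase. Each other level is a single point on those structures.

B: Then there are two open questions. How high is the barrier for closing this ring, and how far does the number differ from level to level?

A: Let us take the differences as the opening matter and the barriers themselves behind them. For the energies, what follows is electronic energy at B3LYP-D3(BJ)/def2-SVP in the gas phase, with each barrier counted from the reactant at its lowest located minimum, wherever nothing else is named.

B: Which level comes up to begin with?

A: Take B3LYP/6-31G(d). Going from B3LYP-D3(BJ)/def2-SVP to B3LYP/6-31G(d)//B3LYP-D3(BJ)/def2-SVP, in electronic energy in the gas phase, lowers the barrier, counted from the reactant at its lowest located minimum, by 1.5 kcal/mol.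

B: And the pair PBE0-D3(BJ)/def2-SVP and PBE0-D3(BJ)/def2-TZVP, which differ in basis set?

A: Going from B3LYP-D3(BJ)/def2-SVP to PBE0-D3(BJ)/def2-SVP//B3LYP-D3(BJ)/def2-SVP, in electronic energy in the gas phase, moves the barrier, counted from the reactant at its lowest located minimum, by 0.5 kcal/mol: the two values count as about the same. For the larger basis set of the pair, going from B3LYP-D3(BJ)/def2-SVP to PBE0-D3(BJ)/def2-TZVP//B3LYP-D3(BJ)/def2-SVP, in electronic energy in the gas phase, moves the barrier, counted from the reactant at its lowest located minimum, by 0.8 kcal/mol: the two values count as about the same.

B: One level remains, ωB97X-D/6-311+G(d,p).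

A: Going from B3LYP-D3(BJ)/def2-SVP to ωB97X-D/6-311+G(d,p)//B3LYP-D3(BJ)/def2-SVP, in electronic energy in the gas phase, moves the barrier, counted from the reactant at its lowest located minimum, by 0.1 kcal/mol: the two values count as about the same.

B: Now the barriers themselves, in that order, starting from the level of the optimisation. How high is the saddle point?

A: The calculation places it at a 20.2 kcal/mol barrier in electronic energy above the reactant at its lowest located minimum at B3LYP-D3(BJ)/def2-SVP in the gas phase. Next in line stands an 18.7 kcal/mol barrier in electronic energy above the reactant at its lowest located minimum at B3LYP/6-31G(d)//B3LYP-D3(BJ)/def2-SVP in the gas phase. Then comes a 20.7 kcal/mol barrier in electronic energy above the reactant at its lowest located minimum at PBE0-D3(BJ)/def2-SVP//B3LYP-D3(BJ)/def2-SVP in the gas phase. The pair is completed by a 19.4 kcal/mol barrier in electronic energy above the reactant at its lowest located minimum at PBE0-D3(BJ)/def2-TZVP//B3LYP-D3(BJ)/def2-SVP in the gas phase. The series closes with a 20.1 kcal/mol barrier in electronic energy above the reactant at its lowest located minimum at ωB97X-D/6-311+G(d,p)//B3LYP-D3(BJ)/def2-SVP in the gas phase.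

B: What lies between the open azide and the closed ring, level by level?

A: The optimised minima give a -0.4 kcal/mol reaction energy in electronic energy between the reactant and the product, each at its lowest located minimum at B3LYP-D3(BJ)/def2-SVP in the gas phase. Next in line stands a -2.6 kcal/mol reaction energy in electronic energy between the reactant and the product, each at its lowest located minimum at B3LYP/6-31G(d)//B3LYP-D3(BJ)/def2-SVP in the gas phase. Then comes a -4.8 kcal/mol reaction energy in electronic energy between the reactant and the product, each at its lowest located minimum at PBE0-D3(BJ)/def2-SVP//B3LYP-D3(BJ)/def2-SVP in the gas phase. The pair is completed by a -5.7 kcal/mol reaction energy in electronic energy between the reactant and the product, each at its lowest located minimum at PBE0-D3(BJ)/def2-TZVP//B3LYP-D3(BJ)/def2-SVP in the gas phase. The series closes with a -4.5 kcal/mol reaction energy in electronic energy between the reactant and the product, each at its lowest located minimum at ωB97X-D/6-311+G(d,p)//B3LYP-D3(BJ)/def2-SVP in the gas phase.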